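Read `C/[CH:6]=[N:5]/[C:7](C)(N)[NH:8][CH3:9]` from its central carbon. C7 carries four groups: a methyl group, an amino group, the imine nitrogen N5 and the amine nitrogen N8. N5 is doubly bonded to C6, which bears a methyl group and one hydrogen. N8 bears a hydrogen of its own and the methyl carbon C9, and H9 is one of the hydrogens on C9.

Which bonds must change to reach `C[CH2:6]/[N:5]=[C:7](/C)N` and `[CH2:9]=[NH:8]`? H9 leaves C9 and ends on C6: C9-H9 breaks and C6-H9 forms. C7-N8 breaks, so the molecule falls into two fragments. In the drawn products C9-N8 rises to a double bond, C7-N5 rises to a double bond, and C6-N5 drops to a single bond.

How are these atoms arranged at the saddle point? Going from H9 through C9, N8, C7, N5 and C6 and on to H9 again, the reacting atoms form a ring of six atoms at the transition state.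

How high is the climb to that saddle point, and what does the fragmentation cost from end to end? A convention comes before any energy: the level is B3LYP-D3(BJ)/def2-SVP in the gas phase and the energies are given in electronic energy, unless something else is named; a barrier is counted from the minimum at the reactant end of the path. For the climb the calculation gives a 40.0 kcal/mol barrier in electronic energy above the minimum at the reactant end of the path at B3LYP-D3(BJ)/def2-SVP in the gas phase. Between the two ends of the path it finds a 4.9 kcal/mol reaction energy in electronic energy between the minima at the two ends of the path at B3LYP-D3(BJ)/def2-SVP in the gas phase.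

What does the number become at the level whose name lacks the dispersion term? Single points on the same optimised structures yield a 40.9 kcal/mol barrier in electronic energy above the minimum at the reactant end of the path at B3LYP/def2-SVP//B3LYP-D3(BJ)/def2-SVP in the gas phase. Going from B3LYP-D3(BJ)/def2-SVP to B3LYP/def2-SVP//B3LYP-D3(BJ)/def2-SVP, in electronic energy in the gas phase, moves the barrier, counted from the minimum at the reactant end of the path, by 0.9 kcal/mol, which counts as about the same. The end-to-end value here is a 2.9 kcal/mol reaction energy in electronic energy between the minima at the two ends of the path at B3LYP/def2-SVP//B3LYP-D3(BJ)/def2-SVP in the gas phase.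

What of the next level, with another name in both of its parts? There the saddle point stands at a 45.3 kcal/mol barrier in electronic energy above the minimum at the reactant end of the path at M06-2X/def2-TZVP//B3LYP-D3(BJ)/def2-SVP in the gas phase. Going from B3LYP-D3(BJ)/def2-SVP to M06-2X/def2-TZVP//B3LYP-D3(BJ)/def2-SVP, in electronic energy in the gas phase, raises the barrier, counted from the minimum at the reactant end of the path, by 5.3 kcal/mol. The two fragments come out with a 7.8 kcal/mol reaction energy in electronic energy between the minima at the two ends of the path at M06-2X/def2-TZVP//B3LYP-D3(BJ)/def2-SVP in the gas phase.

One level remains to be asked about. For the end-to-end value it has a 7.0 kcal/mol reaction energy in electronic energy between the minima at the two ends of the path at ωB97M-V/def2-TZVP//B3LYP-D3(BJ)/def2-SVP in the gas phase. The climb is a 45.8 kcal/mol barrier in electronic energy above the minimum at the reactant end of the path at ωB97M-V/def2-TZVP//B3LYP-D3(BJ)/def2-SVP in the gas phase. Going from B3LYP-D3(BJ)/def2-SVP to ωB97M-V/def2-TZVP//B3LYP-D3(BJ)/def2-SVP, in electronic energy in the gas phase, raises the barrier, counted from the minimum at the reactant end of the path, by 5.8 kcal/mol.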